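In `COc1ccc([N+:8]([BH3-:6])=[CH2:4])cc1>>COc1ccc([N:8]([BH2:6])[CH3:4])cc1`, the bond H6-C4 has to form and the bond B6-H6 has to break. On the left, H6 is bonded to B6, which carries two further hydrogens and is bonded to N8. C4 is a methylene end joined to N8 by a double bond, and N8 also bears a benzene ring with a methoxy group on the opposite ring carbon. N8 carries a formal plus charge and B6 a formal minus charge. On the right, both formal charges are gone, C4 is a methyl group on N8, and C4-N8 drops to a single bond. B6 and C4 are both bonded to N8, so H6 crosses between two neighbours of the same atom. The step drawn here, read from left to right, is a hydride shift from boron to carbon in the Lewis adduct of a borane and an imine. The step starts from the Lewis adduct of the borane and the imine, and the B-N bond stays; this calculation treats that adduct alone, in the gas phase.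

How high is the saddle point through which H6 passes from B6 to C4? What reaction energy separates the two sides? And how far do these numbers differ from one level to another? The saddle point and the minima on both sides were optimised at B3LYP-D3(BJ)/def2-SVP, and each further level is a single point on those structures. The level is B3LYP-D3(BJ)/def2-SVP in the gas phase and the energies are given in electronic energy, unless something else is named; a barrier is counted from the reactant at its lowest located minimum. For the passage of H6, the calculation gives a 28.0 kcal/mol barrier in electronic energy above the reactant at its lowest located minimum at B3LYP-D3(BJ)/def2-SVP in the gas phase. The step as a whole comes to a -30.4 kcal/mol reaction energy in electronic energy between the separate, relaxed molecules of the two sides at B3LYP-D3(BJ)/def2-SVP in the gas phase.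

Single points at B3LYP/def2-SVP and B3LYP/6-31G(d) come next. The first of this pair leaves out the dispersion term and yields a 27.7 kcal/mol barrier in electronic energy above the reactant at its lowest located minimum at B3LYP/def2-SVP//B3LYP-D3(BJ)/def2-SVP in the gas phase. For the two sides, it yields a -30.6 kcal/mol reaction energy in electronic energy between the separate, relaxed molecules of the two sides at B3LYP/def2-SVP//B3LYP-D3(BJ)/def2-SVP in the gas phase. At B3LYP-D3(BJ)/def2-SVP, in electronic energy, the D3(BJ) dispersion term moves the barrier, counted from the reactant at its lowest located minimum, by 0.3 kcal/mol, which counts as about the same. The second of the pair brings a 27.9 kcal/mol barrier in electronic energy above the reactant at its lowest located minimum at B3LYP/6-31G(d)//B3LYP-D3(BJ)/def2-SVP in the gas phase. Its figure for the two sides is a -30.0 kcal/mol reaction energy in electronic energy between the separate, relaxed molecules of the two sides at B3LYP/6-31G(d)//B3LYP-D3(BJ)/def2-SVP in the gas phase. In electronic energy in the gas phase, the change from B3LYP-D3(BJ)/def2-SVP to B3LYP/6-31G(d)//B3LYP-D3(BJ)/def2-SVP moves the barrier, counted from the reactant at its lowest located minimum, by 0.1 kcal/mol, which counts as about the same.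

Two single points at M06-2X/def2-TZVP and M06-2X/6-311+G(d,p) follow. The first of these has a 27.5 kcal/mol barrier in electronic energy above the reactant at its lowest located minimum at M06-2X/def2-TZVP//B3LYP-D3(BJ)/def2-SVP in the gas phase. The step then comes to a -31.9 kcal/mol reaction energy in electronic energy between the separate, relaxed molecules of the two sides at M06-2X/def2-TZVP//B3LYP-D3(BJ)/def2-SVP in the gas phase. In electronic energy in the gas phase, the change from B3LYP-D3(BJ)/def2-SVP to M06-2X/def2-TZVP//B3LYP-D3(BJ)/def2-SVP moves the barrier, counted from the reactant at its lowest located minimum, by 0.5 kcal/mol, which counts as about the same. The second has a 27.3 kcal/mol barrier in electronic energy above the reactant at its lowest located minimum at M06-2X/6-311+G(d,p)//B3LYP-D3(BJ)/def2-SVP in the gas phase. Beside it stands a -32.8 kcal/mol reaction energy in electronic energy between the separate, relaxed molecules of the two sides at M06-2X/6-311+G(d,p)//B3LYP-D3(BJ)/def2-SVP in the gas phase. In electronic energy in the gas phase, the change from B3LYP-D3(BJ)/def2-SVP to M06-2X/6-311+G(d,p)//B3LYP-D3(BJ)/def2-SVP moves the barrier, counted from the reactant at its lowest located minimum, by 0.7 kcal/mol, which counts as about the same.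

One single point remains. The calculation arrives there at a 26.0 kcal/mol barrier in electronic energy above the reactant at its lowest located minimum at PBE0-D3(BJ)/def2-SVP//B3LYP-D3(BJ)/def2-SVP in the gas phase. For the whole step, the figure is a -31.5 kcal/mol reaction energy in electronic energy between the separate, relaxed molecules of the two sides at PBE0-D3(BJ)/def2-SVP//B3LYP-D3(BJ)/def2-SVP in the gas phase. In electronic energy in the gas phase, the change from B3LYP-D3(BJ)/def2-SVP to PBE0-D3(BJ)/def2-SVP//B3LYP-D3(BJ)/def2-SVP lowers the barrier, counted from the reactant at its lowest located minimum, by 2.0 kcal/mol.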